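`C1CC1C1CC[C:5](=[O+:9][O-:3])CC1`

C5-O3 and C5-O9 are the two bonds to follow in `C1CC1C1CC[C:5](=[O+:9][O-:3])CC1>>C1CC1C1CC[C:5]2(CC1)[O:3][O:9]2`. C5-O3 forms, and C5-O9 drops to a single bond.

The step drawn here, read from left to right, is a closure of a carbonyl oxide to a dioxirane.

What surrounds the reacting atoms? The reactant is built on a six-membered carbon ring that carries a cyclopropyl group. C5 is a member of that ring, with a methylene group on each side. The cyclopropyl group stands on the ring carbon three bonds from C5 in either direction. O9 bears the formal positive charge and O3 the formal negative charge, and the two oxygens stay bonded to each other. The product holds a new three-membered ring of one carbon and two oxygens.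

How close has O3 come to C5 at the saddle point? The optimised structure has C5-O3 measuring 1.99 Å at the transition state, and the path closes with C5-O3 measuring 1.39 Å at the product end of the path.

How far has each bond moved in electronic terms? Here, the bond orders are of Wiberg's kind, in the IAO basis and the charges are IAO charges, at B3LYP-D3(BJ)/def2-SVP. The transition state carries a C5-O3 bond order of 0.38 at the transition state and a C5-O9 bond order of 1.33. C5-O3 stands at 12% of its change in bond order.

Where does this point lie between the two ends? This is an early transition state, and the path has a single stage.

What happens to the charges on the two atoms being joined? The calculation assigns a charge of 0.30 e on C5 at the reactant end of the path and a charge of -0.46 e on O3. The saddle point has a charge of 0.43 e on C5 at the transition state and a charge of -0.44 e on O3.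

How high is the climb to this point? For the energies, here the level is ωB97M-V/def2-TZVP//B3LYP-D3(BJ)/def2-SVP in the gas phase, energies are told in free energy (low modes after Grimme, 1 atm) and a barrier is measured from the minimum at the reactant end of the path, save where something else is named. The calculation gives an 18.8 kcal/mol barrier at ωB97M-V/def2-TZVP//B3LYP-D3(BJ)/def2-SVP in the gas phase, in free energy (low modes after Grimme, 1 atm), above the minimum at the reactant end of the path.

And where does the step end? The closure of the ring comes with a reaction energy of -24.3 kcal/mol at ωB97M-V/def2-TZVP//B3LYP-D3(BJ)/def2-SVP in the gas phase, in free energy (low modes after Grimme, 1 atm), between the minima at the two ends of the path.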